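A: Start with the drawing, `C[CH:4](OC[C:5](O)=[O:7])[OH:1]`. C4 carries a methyl group, the hydroxyl O1-H1, the hydrogen H4 and an ether oxygen. That oxygen leads over one methylene group to C5, the carbon of a carboxylic acid, whose carbonyl oxygen is O7.

B: And the other side of the arrow?

A: `C[C:4](OC[CH:5](O)[OH:7])=[O:1]`. The former H4 now sits on C5 and the former H1 on O7. In bonds: C4-H4 breaks and O1-H1 breaks, while C5-H4 forms and O7-H1 forms. C4-O1 rises to a double bond, and C5-O7 drops to a single bond. C4 ends as an ester carbonyl carbon, and C5 bears two hydroxyl groups.

B: Two hydrogens change places, then. Which atoms make up the ring at the saddle point?

A: C4, H4, C5, O7, H1 and O1, a ring of six atoms.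

B: What would somebody say who had only the drawing?

A: A forecaster tried exactly that. The forecaster reasoned that moving H4 from carbon to carbon would be the harder motion and would define the saddle. It thought that H1 would hop to O7 only once O7 had taken up enough negative character. It therefore expected C4-H4 to change before O7-H1, and it expected a path in two stages. The forecaster judged the overall energy balance to be roughly even, so it expected a transition state near the middle. It reasoned that the acid carbonyl would be a weak acceptor for H4 and that charge separation would cost energy, so it expected the barrier of an uncatalysed transfer of this kind.

B: Then let us walk the path. What do the energies and bond orders mean?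

A: Two conventions. For the energies, unless something else is named, an energy here is an electronic energy at B3LYP-D3(BJ)/def2-SVP in the gas phase, and a barrier is counted from the minimum at the reactant end of the path. For the bonds, the bond orders are of Wiberg's kind, in the IAO basis.

B: Go to the top of the profile and look at all four bonds to hydrogen.

A: 40% into the stretch of the path in which the bonds change, the electronic energy at B3LYP-D3(BJ)/def2-SVP in the gas phase stands at 46.6 kcal/mol above the minimum at the reactant end of the path; C5-H4 is 1.39 Å long (bond order 0.46), O7-H1 is 1.18 Å long (0.46), C4-H4 is 1.42 Å long (0.42), O1-H1 is 1.24 Å long (0.40).

B: Is that point the saddle itself?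

A: Yes, the transition state comes at 40% of the stretch of the path in which the bonds change. On its position, the blind forecast that the transition state would be central holds: judged by how far the bond changes have come, the transition state is central.

B: Both hydrogens hang between their two partners there. How do the two breaking bonds relate along the whole path?

A: Along the path C4-H4 and O1-H1 change together. For the two forming bonds, along the path O7-H1 and C5-H4 change together.

B: What does that leave of the sequence across the two hydrogens?

A: The blind forecast that C4-H4 would change before O7-H1 along the path stays open: the calculation does not settle it.

B: And the number of stages?

A: As to the shape of the path, the forecast that the path would run in two stages does not hold: the path has a single stage.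

B: Now the product end. Where do H4 and H1 stand when the bond changes are over?

A: 99% into the stretch of the path in which the bonds change, the electronic energy at B3LYP-D3(BJ)/def2-SVP in the gas phase stands at 18.7 kcal/mol above the minimum at the reactant end of the path; C5-H4 is 1.12 Å long (bond order 0.89), O7-H1 is 0.98 Å long (0.76), C4-H4 is 2.13 Å long (0.02), O1-H1 is 1.71 Å long (0.10).

B: Back to the height of the climb, stated as a barrier.

A: The calculation finds a 46.6 kcal/mol barrier in electronic energy above the minimum at the reactant end of the path at B3LYP-D3(BJ)/def2-SVP in the gas phase. A single-point energy on the same geometries yields a 50.6 kcal/mol barrier in electronic energy above the minimum at the reactant end of the path at ωB97M-V/def2-TZVP//B3LYP-D3(BJ)/def2-SVP in the gas phase.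

B: How does that sit with the value given from the drawing alone?

A: The blind forecast of 37.0 kcal/mol for the barrier in electronic energy above the minimum at the reactant end of the path at B3LYP-D3(BJ)/def2-SVP in the gas phase lies 9.6 kcal/mol under the calculated value.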